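The forecaster could see the structures, the bonds that change, the level and the medium. It could see no number of the calculation. I start where it started, with the step as drawn: `C[C:8]([O:5][CH2:3][C:2](c1ccccc1Cl)=[CH2:6])=[S:9]>>C[C:8](=[O:5])[S:9][CH2:6][C:2](c1ccccc1Cl)=[CH2:3]`. As drawn, from left to right, this step is a concerted [3,3] rearrangement of an O-allylic thiono compound to the S-allylic thiolo compound.

I read the left side atom by atom. C8 carries a methyl group, a double bond to S9 and a single bond to O5. O5 is joined to C3. C3 is joined to C2. C2 carries the chlorophenyl ring and a double bond to C6. Now the right side. S9 is bonded to C6, and C8 holds O5 by a double bond. So S9-C6 forms and O5-C3 breaks. C8-O5 rises to a double bond. S9-C8 drops to a single bond. C3-C2 rises to a double bond. C2-C6 drops to a single bond. I commit to that reading and move on.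

Next comes the forecaster's reasoning, before any number. The forecaster reasoned that the new carbon-oxygen double bond would be much stronger than the old carbon-sulfur double bond. It concluded that the product should lie well below the reactant. That driving force should put the transition state on the reactant side. The forecaster pictured an early saddle point. It expected O5-C3 to be only modestly stretched there. The forecaster thought the soft lone pairs of sulfur would make early bond formation easy. It expected S9-C6 to be still long and weak at that point. The forecaster thought the chlorophenyl ring on C2 would conjugate only weakly with the changing bonds. It expected that ring to ease the climb slightly. The forecaster reasoned that rearrangements of this kind should go on gentle heating. It concluded that the barrier should suit such gentle heating.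

Now the calculation. I go straight to the saddle point. It has a single imaginary frequency of 449i cm-1. The path runs in one stage. The ring of six reacting atoms is a chair.

I take the breaking bond. The optimised reactant shows O5-C3 measuring 1.43 Å at the reactant end of the path. The saddle point shows O5-C3 measuring 1.88 Å at the transition state. The forecast of 2.02 Å for O5-C3 was 0.14 Å too long, which counts as a hit.

Then the new bond. The product side shows S9-C6 measuring 1.84 Å at the product end of the path. The saddle point has S9-C6 measuring 2.61 Å at the transition state. The forecast of 2.55 Å for S9-C6 was 0.06 Å too short, which counts as a hit.

How far has each bond come? By bond order is meant the Wiberg bond order in the IAO basis, by charge the IAO charge, at B3LYP-D3(BJ)/def2-SVP. The saddle point holds S9-C6 with a bond order of 0.28 at the transition state and O5-C3 with a bond order of 0.45. Around C8 it holds C8-O5 with a bond order of 1.40 and S9-C8 with a bond order of 1.45. Around C2 it holds C3-C2 with a bond order of 1.30 and C2-C6 with a bond order of 1.54. I turn the two key orders into progress. S9-C6 stands at 29% of its change in bond order. O5-C3 stands at 51% of its change in bond order. On average the two forming and breaking bonds stand at 40% of their change in bond order. The blind forecast that the transition state would be early holds: the saddle point is early. At the transition state, O5-C3 is further along than S9-C6.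

The stretching in the imaginary mode comes next. O5-C3 makes up 83% of the stretching of the two forming and breaking bonds in the imaginary mode, and S9-C6 makes up 17% of the stretching of the two forming and breaking bonds in the imaginary mode.

I check the charges, each atom beside its own start. The reactant has O5 with a charge of -0.29 e at the reactant end of the path, and the saddle point has O5 with a charge of -0.40 e at the transition state. The reactant has S9 with a charge of -0.18 e at the reactant end of the path, and the saddle point has S9 with a charge of -0.15 e at the transition state. I do the same for the two allyl ends. The reactant has C6 with a charge of -0.28 e at the reactant end of the path, and the saddle point has C6 with a charge of -0.19 e at the transition state. The reactant has C3 with a charge of -0.05 e at the reactant end of the path, and the saddle point has C3 with a charge of -0.09 e at the transition state.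

Energy is what remains. Energies are given in electronic energy at ωB97M-V/def2-TZVP//B3LYP-D3(BJ)/def2-SVP in the gas phase, unless something else is named, and a barrier is counted from the minimum at the reactant end of the path. The path ends with a reaction energy in electronic energy between the minima at the two ends of the path at ωB97M-V/def2-TZVP//B3LYP-D3(BJ)/def2-SVP in the gas phase that comes to -12.9 kcal/mol. The saddle point stands at a barrier of 33.7 kcal/mol in electronic energy above the minimum at the reactant end of the path at ωB97M-V/def2-TZVP//B3LYP-D3(BJ)/def2-SVP in the gas phase. The blind forecast of 27.0 kcal/mol for the barrier in electronic energy above the minimum at the reactant end of the path at ωB97M-V/def2-TZVP//B3LYP-D3(BJ)/def2-SVP in the gas phase was 6.7 kcal/mol too low.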